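Student: How does the open chain `C=C(C)/C(C)=N/C` close to the four-membered ring `CC1=C(C)N(C)C1`, and how high is the hill on the way?

Tutor: Start with what the drawing shows. In the labelled form, `C/[N:1]=[C:6](\C)[C:4](C)=[CH2:3]`, four atoms stand in a row: N1, C6, C4 and C3. N1 carries a methyl group and is double-bonded to C6. C6 carries a methyl group and is joined by a single bond to C4. C4 has a methyl group of its own and a double bond to C3, which is a plain methylene end. In the product, `C[N:1]1[CH2:3][C:4](C)=[C:6]1C`, the two ends of that row are tied, so the reacting atoms make a ring of four. Four bonds are involved. C3-N1 forms. C4-C3 drops to a single bond. C6-C4 rises to a double bond. C6-N1 drops to a single bond.

What would somebody say who had only these drawings? The forecaster reasoned that a single new bond plus a shift of the double bonds leaves no place for an intermediate, so it expected one motion over one saddle. The forecaster argued that an open conjugated chain should lie well below a small ring with a double bond inside it. From that the forecaster inferred that the saddle would look like the ring, with the two ends already close. The forecaster reasoned that the barrier would have to cover both the cost of the product and the cost of twisting the two ends, and it expected nitrogen at one end to give some relief.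

Now walk along the path. Two conventions come in here: what follows is electronic energy at B3LYP-D3(BJ)/def2-SVP in the gas phase wherever nothing else is named, with each barrier counted from the minimum at the reactant end of the path, and the bond orders are of Wiberg's kind, in the IAO basis. The thing to watch throughout is the gap between the two ends of the chain. Look at the top of the hill: 51% into the stretch of the path in which the bonds change, the electronic energy at B3LYP-D3(BJ)/def2-SVP in the gas phase stands at 43.2 kcal/mol above the minimum at the reactant end of the path; C3-N1 is 2.04 Å long (bond order 0.58). On the location of the saddle, the transition state lies at 51% of the stretch of the path in which the bonds change. On its position, the blind forecast that the transition state would be late does not hold: judged by how far the bond changes have come, the transition state is central.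

How high is that top? The calculation gives a barrier of 43.2 kcal/mol in electronic energy above the minimum at the reactant end of the path at B3LYP-D3(BJ)/def2-SVP in the gas phase. Beside it, on the same geometries, stands a barrier of 45.0 kcal/mol in electronic energy above the minimum at the reactant end of the path at ωB97M-V/def2-TZVP//B3LYP-D3(BJ)/def2-SVP in the gas phase. On the height, the blind forecast of 46.0 kcal/mol for the barrier in electronic energy above the minimum at the reactant end of the path at B3LYP-D3(BJ)/def2-SVP in the gas phase came out 2.8 kcal/mol too high.

Next, look at the same pair of atoms close to the product end of the stretch: 98% into the stretch of the path in which the bonds change, the electronic energy at B3LYP-D3(BJ)/def2-SVP in the gas phase stands at 24.1 kcal/mol above the minimum at the reactant end of the path; C3-N1 is 1.62 Å long (bond order 0.92). On the shape of the path, the blind forecast that the path would run in one stage holds: the path runs in one stage.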